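The forecaster could see the two drawn structures, the list of bonds that change, and the level and medium of the calculation; it saw no energy, no length and no bond order. The reactant `[H]/N=[C:7]1/CO[C@H:6](C)[O:9]1` is a five-membered ring in which C6 carries a methyl group, the hydrogen H6 and two ring oxygens, one of them O9. O9 links C6 to C7, and C7 is doubly bonded to nitrogen outside the ring. In the product `[H]/N=[CH:7]/CO[C:6](C)=[O:9]` the ring is open. H6 leaves C6 and ends up on C7, the ring link C7-O9 breaks, and C6-O9 rises to a double bond, so an acetate ester and an imine stand where the ring was. The reacting atoms C6, H6, C7 and O9 form a ring of four atoms at the saddle point.

The forecaster reasoned that a hydrogen shared between two carbons across so narrow an arrangement would be costly. It reasoned further that the carbon-oxygen bond would have to lengthen before the developing carbonyl group could help. The methyl group and the second oxygen on C6 were thought to steady positive character there, and the imine nitrogen was expected to take up negative character at the other end. The forecaster concluded that these aids should bring the barrier down from that of a plain hydrocarbon shift. For the geometry, the forecaster pictured the hydrogen roughly midway between the two carbons, and it reasoned that a release of energy should keep the breaking bond the shorter of the two. The forecaster judged that this release would pull the saddle point toward the reactant while the extent of bond reorganisation would pull it back, and it guessed a central transition state.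

The geometry comes before the energy. In the reactant minimum the optimised structure has C6-H6 measuring 1.11 Å at the reactant end of the path and C7-O9 measuring 1.36 Å. At the saddle point the departing hydrogen is found with C6-H6 measuring 1.32 Å at the transition state; the forecast of 1.34 Å for C6-H6 is 0.02 Å longer than the calculated value and counts as a hit. On the receiving side the calculation finds C7-H6 measuring 1.60 Å. The forecast of 1.42 Å for C7-H6 is 0.18 Å shorter than the calculated value. The ring link is found as C7-O9 measuring 2.07 Å.

How far has each bond come? For this question, the charges are IAO charges and the bond orders are of Wiberg's kind, in the IAO basis, at B3LYP-D3(BJ)/def2-SVP. In these terms C7-O9 has made 73% of its change in bond order at the transition state, while C6-H6 has made 41% of its change in bond order and C7-H6 has made 29% of its change in bond order. As to the sequence, along the path C7-O9 changes before C7-H6, and along the path C6-H6 and C7-H6 change together. Over all three, the three forming and breaking bonds have made 48% of their change in bond order on average at the transition state. On the position of the saddle point, the blind forecast that the transition state would be central holds: the transition state is central.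

What remains is the height of the climb. For the energies, the level is ωB97M-V/def2-TZVP//B3LYP-D3(BJ)/def2-SVP in the gas phase and the energies are given in electronic energy, unless something else is named; a barrier is counted from the minimum at the reactant end of the path. The two ends of the path are separated by a -1.6 kcal/mol reaction energy in electronic energy between the minima at the two ends of the path at ωB97M-V/def2-TZVP//B3LYP-D3(BJ)/def2-SVP in the gas phase. Computed across three functionals, on the geometries optimised at B3LYP-D3(BJ)/def2-SVP, the saddle point's and those of the minima on both sides, the barrier in electronic energy above the minimum at the reactant end of the path in the gas phase comes to 80.5 kcal/mol at B3LYP-D3(BJ)/def2-SVP, 85.6 kcal/mol at M06-2X/def2-TZVP and 83.0 kcal/mol at ωB97M-V/def2-TZVP. Set against that value, the blind forecast of 46.0 kcal/mol for the barrier in electronic energy above the minimum at the reactant end of the path at ωB97M-V/def2-TZVP//B3LYP-D3(BJ)/def2-SVP in the gas phase lies 37.0 kcal/mol under the calculated value.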